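Note to self, reacting atoms and what sits on them, straight from the drawing: `CO[c:6]1c(=O)o[cH:8][cH:3][cH:7]1.c1csc([C:4]#[CH:9])c1>>CO[C@@:6]12C(=O)O[C@@H:8]([CH:3]=[CH:7]1)[CH:9]=[C:4]2c1cccs1`. The step drawn here, read from left to right, is a Diels-Alder reaction of a 2-pyrone with an alkyne.

On the pyrone, `CO[c:6]1[cH:7][cH:3][cH:8]oc1=O`, C6 carries the methoxy group, and its ring neighbours are the lactone carbonyl carbon on one side and C7 on the other. C8 is the other end of the diene: it carries a hydrogen, and its ring neighbours are the ring oxygen and C3. C3 and C7 each carry a hydrogen. The ring is six-membered: C6, the carbonyl carbon, the ring oxygen, C8, C3, C7. So one diene end bears an oxygen substituent and stands next to the carbonyl carbon, while the other bears hydrogen and is bonded directly to the ring oxygen.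

On the alkyne, `[CH:9]#[C:4]c1cccs1`, C4 carries the thiophene ring, attached through the ring carbon next to sulfur. C9 is the terminal carbon with its hydrogen.

Now the bonds. C6-C4 forms and C8-C9 forms, so the methoxy-bearing carbon joins the thiophene-bearing carbon, and the hydrogen-bearing carbon beside the ring oxygen joins the terminal alkyne carbon. Those are the two new bonds. Nothing breaks as drawn: the carbonyl carbon and the ring oxygen still link C6 and C8 in the product.

The remaining changes are in bond type. C6-C7 and C3-C8 are the double bonds of the diene. C6-C7 drops to a single bond, C3-C8 drops to a single bond, and C7-C3 rises to a double bond. C4-C9, triple in the alkyne, is a double bond in the product.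

The product, `CO[C@@:6]12[CH:7]=[CH:3][C@@H:8]([CH:9]=[C:4]1c1cccs1)OC2=O`, is a bridged bicycle with C6 and C8 as bridgeheads. Three bridges join them: the lactone bridge, the C7-C3 alkene and the C4-C9 alkene. C6 now holds the methoxy oxygen, the carbonyl carbon, C7 and C4, and it has no hydrogen. C8 holds the ring oxygen, its hydrogen, C3 and C9. The thiophene ring stays on C4, directly beside the bridgehead C6 with its methoxy group, and C9 keeps its hydrogen.

Counted from the complex of the two partners, the energies are electronic, at B3LYP-D3(BJ)/def2-SVP in the gas phase; how far a bond has come is measured by the share made of its change in Wiberg bond order from end to end of the path. The barrier comes to 21.8 kcal/mol, the reaction energy to -22.1 kcal/mol. At the saddle point C6-C4 measures 2.70 Å (bond order 0.14) and C8-C9 measures 1.96 Å (bond order 0.49). At the saddle point the two forming bonds have come 32% of their way on the mean; its class, 375 steps computed alike, has a median of 33%, with eight of ten from 31% to 34%: this step lies at the lower edge of that span, within a point of its end. Of these steps the half with a reaction energy of -32.2 kcal/mol or under has its saddle points at a median of 32%, the other half at 34%: in this class the bonds have come less far at the saddle points of the more downhill steps; this step is of the less downhill half. Beside two other classes computed alike, from the most downhill on, each with its median reaction energy and the median of how far the bonds have come at its saddle points: 131 steps of the kind a 1,3-dipolar cycloaddition of an azomethine ylide to an alkyne: -67.7 kcal/mol, 20%; this step's own class, 375 steps: -32.2 kcal/mol, 33%; 60 steps of the kind a four-centre elimination of a hydrogen halide: +14.1 kcal/mol, 50%. A next step of this step's class has 2 points to allow for around the class's median: eight of ten or more of its steps keep within that; less far the more downhill that next step is.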